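`N#Cc1cccc([C:8]2=[CH:7][CH2:4][CH2:3]2)c1>>N#Cc1cccc([C:8]([CH:7]=[CH2:4])=[CH2:3])c1`

`COc1ccccc1[C:8]1=[CH:7][CH2:4][CH2:3]1>>COc1ccccc1[C:8]([CH:7]=[CH2:4])=[CH2:3]`

Each of the two reactions drawn here, read from left to right, is an electrocyclic ring opening of a cyclobutene.

Both members start from the same core: a cyclobutene ring with a benzene ring attached to one of its two alkene carbons. Around the four-membered ring the atoms run C8, C7, C4, C3 and back to C8. C8 and C7 carry the double bond, and C4 and C3 are the two methylene carbons. The bond changes are the same in both reactions. C4-C3 breaks, and no new bond forms between atoms that were previously unconnected. In the same step, C7-C8 drops to a single bond, while C4-C7 and C8-C3 each rise to a double bond. The group on C8 is the one thing that differs. In the 3-cyanophenyl member, it is a benzene ring with a cyano group at the meta position, two ring bonds away from the carbon attached to C8. In the 2-methoxyphenyl member, it is a benzene ring with a methoxy group at the ortho position, on the ring carbon right next to the one attached to C8. In both members the changed group sits directly on C8, a reacting atom, and the cyano or methoxy substituent stands out on the benzene ring. Each product is an open-chain diene with C3 and C4 as its methylene ends and the substituted benzene ring on C8.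

The zero of both barriers is the reactant at its lowest located minimum; all barriers here are electronic energies in the gas phase; the geometries come from B3LYP-D3(BJ)/def2-SVP for both levels; which barrier is the lower is said only for gaps over 1.0 kcal/mol.

At B3LYP-D3(BJ)/def2-SVP the barrier is 35.4 kcal/mol for the 3-cyanophenyl member and 36.8 kcal/mol for the 2-methoxyphenyl member; the 3-cyanophenyl member's is the lower by 1.4 kcal/mol.

At B3LYP-D3(BJ)/def2-TZVP, the 3-cyanophenyl member has a barrier of 33.2 kcal/mol and the 2-methoxyphenyl member one of 34.7 kcal/mol, a gap of 1.5 kcal/mol with the 3-cyanophenyl member as the lower.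

From B3LYP-D3(BJ)/def2-SVP to B3LYP-D3(BJ)/def2-TZVP the 3-cyanophenyl member's barrier moves by -2.2 kcal/mol and the 2-methoxyphenyl member's by -2.1 kcal/mol; the 2-methoxyphenyl member's barrier less the 3-cyanophenyl member's makes a gap of +1.4 kcal/mol before the change and of +1.5 kcal/mol after, a move of 0.1 kcal/mol.

Over 177 counted pairs, made of 120 reactions of this class, the same change of level moves a barrier by 2.2 kcal/mol in the median and a pair's gap by 0.1 kcal/mol, sizes without sign; eight of ten gaps move by 0.4 kcal/mol or less; 110 of the pairs have a gap that is called at B3LYP-D3(BJ)/def2-SVP: at B3LYP-D3(BJ)/def2-TZVP the order is kept in 98 of these, turned round in none and too close to call in 12; the count takes in this pair too.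

When a further pair of the class is taken up, the gap at B3LYP-D3(BJ)/def2-SVP stands for the gap at B3LYP-D3(BJ)/def2-TZVP, give or take 0.4 kcal/mol in eight cases of ten; a single barrier is another matter: its median move, 2.2 kcal/mol, is at least twice the gap's, 0.1 kcal/mol; the 0.4 kcal/mol comes from the spread of the gaps' moves and says nothing of the error of either level.

Here the gap moves by 0.1 kcal/mol, which is within the allowance of 0.4 kcal/mol; the 3-cyanophenyl member has the lower barrier at B3LYP-D3(BJ)/def2-SVP and at B3LYP-D3(BJ)/def2-TZVP alike: the order holds.

How often such an estimate holds was counted on some computed cases of the class; for further cases it may hold less often.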